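The bonds to be made in `N#CC[N:9]=[N+:7]=[N-:1].O=[N+]([O-])[CH:3]=[CH2:2]>>N#CC[N:9]1[N:7]=[N:1][C@H:3]([N+](=O)[O-])[CH2:2]1` are N9-C2 and N1-C3. As drawn, from left to right, this step is a 1,3-dipolar cycloaddition of an azide to an alkene.

The azide is `N#CC[N:9]=[N+:7]=[N-:1]`: a chain of three nitrogen atoms, N9, N7 and N1, with a cyanomethyl group on N9. That group is a methylene carbon joined to N9 and carrying a cyano group. As drawn, N7 bears a formal positive charge, N1 bears a formal negative charge, and N9 bears no formal charge. The chain holds two double bonds, N9-N7 and N7-N1. The alkene is `[CH2:2]=[CH:3][N+](=O)[O-]`, nitroethene, with two carbon atoms joined by a double bond. C2 is its unsubstituted end, a methylene group with two hydrogens. C3 bears one hydrogen and the nitro group, which is attached through its nitrogen and has its own pair of formal charges: positive on that nitrogen, negative on one oxygen.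

The new bonds pair the two ends of the azide chain with the two ends of the alkene. N9, the end with the cyanomethyl group, bonds to the unsubstituted C2. N1, the bare end of the chain, bonds to C3, the carbon with the nitro group. N9-N7 drops to a single bond. C2-C3 drops to a single bond. Nothing breaks outright, and no atom or group is lost.

What is new in `N#CC[N:9]1[CH2:2][C@@H:3]([N+](=O)[O-])[N:1]=[N:7]1` is a five-membered ring of three nitrogen and two carbon atoms, N9, N7, N1, C3 and C2, with one double bond, N7-N1. The cyanomethyl group now stands on a ring nitrogen, and C3 is a stereocentre bearing the nitro group and one hydrogen. The formal charges of the azide chain are gone, and those of the nitro group remain.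

Counted from the separated molecules; in this class two molecules meet at the saddle point; all at B3LYP-D3(BJ)/def2-SVP, geometries and harmonic frequencies too, as ideal gases at 298.15 K and 1 atm each. A Gibbs free energy of activation adds to the electronic barrier the changes in zero-point energy, thermal enthalpy and, times minus the temperature, entropy. In electronic energy 10.2 kcal/mol, in free energy 24.2 kcal/mol: this reaction's correction comes to +14.0 kcal/mol. The entropy term alone comes to +13.3 kcal/mol: at the saddle point two molecules move as one unit, and free motion has turned into vibration. 470 reactions of the class are counted: their median correction is +13.9 kcal/mol, and four of five run from +12.9 kcal/mol to +15.1 kcal/mol; here it lies inside that range. For a further reaction of the class: its electronic barrier plus 13.9 kcal/mol, margin 1.2 kcal/mol: enough in at least four of five counted reactions. Here: 24.1 kcal/mol by the sum, 24.2 kcal/mol by the calculation: 0.1 kcal/mol apart, inside the margin.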